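Exam question: for the step `O=[N+]([O-])c1ccc([N:2]=[N+:7]=[N-:5])cc1.C[C:6]#[CH:9]>>C[c:6]1[n:5][n:7][n:2](-c2ccc([N+](=O)[O-])cc2)[cH:9]1`, how high is the barrier at each level of theory when the other levels are single points on the optimised structures?

Two bonds have to be made, N2-C9 and N5-C6, and none is drawn as broken. N2 is the azide nitrogen that carries the aryl ring, and it joins C9, the alkyne carbon that carries hydrogen. N5 is the terminal azide nitrogen, and it joins C6, the alkyne carbon that carries the methyl group. C9-C6, a triple bond in the alkyne, and N7-N5, drawn double in the azide, both stay on as bonds of the new ring. The product is a triazole with five ring atoms, three of them nitrogen. The nitrophenyl group stands on N2 and the methyl group on C6. The step drawn here, read from left to right, is a 1,3-dipolar cycloaddition of an azide to an alkyne.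

The saddle point and the minima on both sides were optimised at B3LYP-D3(BJ)/def2-SVP. Two further levels, M06-2X/def2-TZVP and ωB97M-V/def2-TZVP, are single points on those geometries. The answer has two parts. What does each further level do to the barrier of the geometry's own level? And how high is the barrier at each of the three? Unless the sentence names something else, read every energy as electronic energy at B3LYP-D3(BJ)/def2-SVP in the gas phase and every barrier as measured from the complex of the two partners.

Taking the two further levels in turn, in electronic energy in the gas phase, the change from B3LYP-D3(BJ)/def2-SVP to M06-2X/def2-TZVP//B3LYP-D3(BJ)/def2-SVP raises the barrier, counted from the complex of the two partners, by 7.1 kcal/mol. For the second of them, in electronic energy in the gas phase, the change from B3LYP-D3(BJ)/def2-SVP to ωB97M-V/def2-TZVP//B3LYP-D3(BJ)/def2-SVP raises the barrier, counted from the complex of the two partners, by 4.7 kcal/mol.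

Now the barriers themselves, in the same order. The geometry's own level comes first, with a 19.4 kcal/mol barrier at B3LYP-D3(BJ)/def2-SVP in the gas phase, in electronic energy, above the complex of the two partners. The first single point on the same structures gives a 26.5 kcal/mol barrier at M06-2X/def2-TZVP//B3LYP-D3(BJ)/def2-SVP in the gas phase, in electronic energy, above the complex of the two partners. The second single point gives a 24.1 kcal/mol barrier at ωB97M-V/def2-TZVP//B3LYP-D3(BJ)/def2-SVP in the gas phase, in electronic energy, above the complex of the two partners.

What separates the two ends of the path, the complex and the triazole? The geometry's own level carries a -64.3 kcal/mol reaction energy at B3LYP-D3(BJ)/def2-SVP in the gas phase, in electronic energy, between the minima at the two ends of the path. Next comes a -63.0 kcal/mol reaction energy at M06-2X/def2-TZVP//B3LYP-D3(BJ)/def2-SVP in the gas phase, in electronic energy, between the minima at the two ends of the path. The third value is a -66.3 kcal/mol reaction energy at ωB97M-V/def2-TZVP//B3LYP-D3(BJ)/def2-SVP in the gas phase, in electronic energy, between the minima at the two ends of the path.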